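Notes to self, this step: `C[C:6]([C-:3](C#N)[N+:9](c1c(F)c(F)c(F)c(F)c1F)=[CH2:2])=[O:4]>>C[C:6]1=[C:3](C#N)[N:9](c2c(F)c(F)c(F)c(F)c2F)[CH2:2][O:4]1`.

Start with the left side as drawn. C2 is a methylene end, double-bonded to N9. N9 carries the formal plus charge and the pentafluorophenyl ring. Its other neighbour, C3, carries the formal minus charge and bears the cyano group and the acetyl group, whose carbonyl carbon is C6 and whose oxygen is O4.

As drawn, from left to right, this step is a ring closure of an acyl azomethine ylide to a 4-oxazoline.

Reading the right side against the left: C2-O4 is the new bond. N9-C2 drops to a single bond, C6-O4 drops to a single bond, and C3-C6 rises to a double bond. The product holds a five-membered ring.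

Three things are open. How high is the saddle point between these two ends? Does that height stay put from one kind of energy to the next? And where does the count start?

Convention for these notes: unless the sentence names something else, read every energy as electronic energy at ωB97M-V/def2-TZVP on geometries from B3LYP-D3(BJ)/def2-SVP in the gas phase and every barrier as measured from the reactant at its lowest located minimum.

The climb to the saddle point comes out as a barrier that comes to 5.8 kcal/mol above the reactant at its lowest located minimum, in electronic energy at ωB97M-V/def2-TZVP//B3LYP-D3(BJ)/def2-SVP in the gas phase.

Now up the ladder of energy kinds. The next rung is a barrier that comes to 5.8 kcal/mol above the reactant at its lowest located minimum, in electronic energy with zero-point energy at ωB97M-V/def2-TZVP//B3LYP-D3(BJ)/def2-SVP in the gas phase.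

After that comes a barrier that comes to 5.3 kcal/mol above the reactant at its lowest located minimum, in enthalpy at ωB97M-V/def2-TZVP//B3LYP-D3(BJ)/def2-SVP in the gas phase.

The free energy of activation is the free-energy difference between the saddle point and the starting minimum, the quantity that enters the rate constant in transition state theory.

For this step the calculation has a barrier that comes to 6.6 kcal/mol above the reactant at its lowest located minimum, in free energy (harmonic, 1 atm) at ωB97M-V/def2-TZVP//B3LYP-D3(BJ)/def2-SVP in the gas phase.

Going from electronic energy to free energy (harmonic, 1 atm) at B3LYP-D3(BJ)/def2-SVP in the gas phase moves the barrier, counted from the reactant at its lowest located minimum, by 0.8 kcal/mol: the two values count as about the same.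

A switch in the vibrational treatment leads to a barrier that comes to 6.3 kcal/mol above the reactant at its lowest located minimum, in free energy (low modes after Grimme, 1 atm) at ωB97M-V/def2-TZVP//B3LYP-D3(BJ)/def2-SVP in the gas phase.

A switch of standard state leads to a barrier that comes to 6.6 kcal/mol above the reactant at its lowest located minimum, in free energy (harmonic, 1 M) at ωB97M-V/def2-TZVP//B3LYP-D3(BJ)/def2-SVP in the gas phase.

Both switches at once lead to a barrier that comes to 6.3 kcal/mol above the reactant at its lowest located minimum, in free energy (low modes after Grimme, 1 M) at ωB97M-V/def2-TZVP//B3LYP-D3(BJ)/def2-SVP in the gas phase.

On to the zero of the count. The left side of this step holds one molecule. Its path has a minimum at the reactant end, and that point serves as a starting point of its own, with a barrier that comes to 5.8 kcal/mol above the minimum at the reactant end of the path, in electronic energy at ωB97M-V/def2-TZVP//B3LYP-D3(BJ)/def2-SVP in the gas phase.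

Last, where the step leads. The step has a reaction energy of -10.6 kcal/mol between the minima at the two ends of the path, in electronic energy at B3LYP-D3(BJ)/def2-SVP in the gas phase.

It also has a reaction energy of -15.2 kcal/mol between the minima at the two ends of the path, in electronic energy at ωB97M-V/def2-TZVP//B3LYP-D3(BJ)/def2-SVP in the gas phase.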